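`CC(C)/[CH:6]=[S+:2]/[O-:1].Clc1cccc([CH:5]=[CH2:9])c1`

Two bonds have to be made, C6-C5 and O1-C9, in the step `CC(C)/[CH:6]=[S+:2]/[O-:1].Clc1cccc([CH:5]=[CH2:9])c1>>CC(C)[C@@H:6]1[S:2][O:1][CH2:9][C@H:5]1c1cccc(Cl)c1`. C6-S2 drops to a single bond, and C5-C9 drops to a single bond as well. C6 carries the isopropyl group, C5 carries the chlorophenyl group, and C9 is the methylene end of the alkene. The atoms S2, O1, C9, C5 and C6 make up the five-membered ring of the product as drawn.

As drawn, from left to right, this step is a 1,3-dipolar cycloaddition of a sulfine (a thiocarbonyl oxide) to an alkene.

Where do the structures come from? The saddle point and the minima on both sides were optimised at B3LYP-D3(BJ)/def2-SVP, and each other level is a single point on those geometries. This saddle point is the exo one, and at it the reacting atoms form a ring of five atoms.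

What remains open is how high the barrier stands at each level, how far each single point shifts it, and what the step releases or costs from one side to the other. Throughout, energies are given in electronic energy at B3LYP-D3(BJ)/def2-SVP in the gas phase, unless something else is named, and a barrier is counted from the separated molecules.

What does each single point do to the barrier? Begin with the level whose name differs by one term: set against B3LYP-D3(BJ)/def2-SVP, B3LYP/def2-SVP//B3LYP-D3(BJ)/def2-SVP raises the barrier, counted from the separated molecules, by 10.9 kcal/mol, both in electronic energy in the gas phase. The next single point keeps the basis set: set against B3LYP-D3(BJ)/def2-SVP, ωB97X-D/def2-SVP//B3LYP-D3(BJ)/def2-SVP raises the barrier, counted from the separated molecules, by 5.0 kcal/mol, both in electronic energy in the gas phase. Then the basis set changes: set against B3LYP-D3(BJ)/def2-SVP, ωB97X-D/6-311+G(d,p)//B3LYP-D3(BJ)/def2-SVP raises the barrier, counted from the separated molecules, by 7.6 kcal/mol, both in electronic energy in the gas phase.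

And the barriers themselves, in that sequence? The calculation starts from a barrier in electronic energy above the separated molecules at B3LYP-D3(BJ)/def2-SVP in the gas phase that comes to 7.3 kcal/mol. The first single point yields a barrier in electronic energy above the separated molecules at B3LYP/def2-SVP//B3LYP-D3(BJ)/def2-SVP in the gas phase that comes to 18.2 kcal/mol. The second yields a barrier in electronic energy above the separated molecules at ωB97X-D/def2-SVP//B3LYP-D3(BJ)/def2-SVP in the gas phase that comes to 12.3 kcal/mol. The third comes out with a barrier in electronic energy above the separated molecules at ωB97X-D/6-311+G(d,p)//B3LYP-D3(BJ)/def2-SVP in the gas phase that comes to 14.9 kcal/mol.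

What separates the two molecules on the left from the ring on the right? The geometry's own level has a reaction energy in electronic energy between the separate, relaxed molecules of the two sides at B3LYP-D3(BJ)/def2-SVP in the gas phase that comes to -42.4 kcal/mol. The first single point puts beside it a reaction energy in electronic energy between the separate, relaxed molecules of the two sides at B3LYP/def2-SVP//B3LYP-D3(BJ)/def2-SVP in the gas phase that comes to -32.5 kcal/mol. The second has a reaction energy in electronic energy between the separate, relaxed molecules of the two sides at ωB97X-D/def2-SVP//B3LYP-D3(BJ)/def2-SVP in the gas phase that comes to -48.4 kcal/mol. The third closes the series with a reaction energy in electronic energy between the separate, relaxed molecules of the two sides at ωB97X-D/6-311+G(d,p)//B3LYP-D3(BJ)/def2-SVP in the gas phase that comes to -41.5 kcal/mol. Outside that comparison, ωB97M-V/def2-TZVP, which benchmarks usually find more accurate, gives this step a barrier of 18.7 kcal/mol and a reaction energy of -34.4 kcal/mol on the same geometries.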